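Take nothing on trust, and begin at the reactant end with what the drawing itself shows: `CC[C:6]#[N+:5][S-:8].COC(=O)[C:9]#[C:1]C(F)(F)F>>CC[c:6]1[n:5][s:8][c:9](C(=O)OC)[c:1]1C(F)(F)F`. The step drawn here, read from left to right, is a 1,3-dipolar cycloaddition of a nitrile sulfide to an alkyne.

Go through the left side atom by atom. In `CC[C:6]#[N+:5][S-:8]` the carbon C6 carries an ethyl group and is joined by a triple bond to N5, which bears the formal positive charge. N5 in turn is joined to S8, which bears the formal negative charge. In `COC(=O)[C:9]#[C:1]C(F)(F)F` a triple bond joins C9 to C1. C9 carries the ester group, and C1 carries the trifluoromethyl group.

Now check the right side, `CC[c:6]1[n:5][s:8][c:9](C(=O)OC)[c:1]1C(F)(F)F`. The molecule as drawn holds a five-membered ring. Going round it, the atoms run C6, N5, S8, C9, C1. Two bonds form: C6-C1 and S8-C9. N5 stays between C6 and S8, and every substituent stays on its carbon. So the carbon that carries the ester group meets sulfur, and the carbon that carries the trifluoromethyl group meets C6. The two triple bonds of the left side, C6-N5 and C1-C9, both stand inside the ring on the right.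

Distances and energies have to come from the calculation. What follows is electronic energy at B3LYP-D3(BJ)/def2-SVP in the gas phase wherever nothing else is named, with each barrier counted from the complex of the two partners. The bond orders are of Wiberg's kind, in the IAO basis.

Take the pairs C6 and C1, S8 and C9: how far apart do they stand near the reactant end? At 2% of the stretch of the path in which the bonds change the electronic energy at B3LYP-D3(BJ)/def2-SVP in the gas phase is 5.7 kcal/mol above the complex of the two partners, with C6-C1 at 2.74 Å (bond order 0.05), S8-C9 at 2.94 Å (0.08).

Where does the transition state lie? The transition state lies at 27% of the stretch of the path in which the bonds change. Check C6-C1 and S8-C9 there: at 27% of the stretch of the path in which the bonds change the electronic energy at B3LYP-D3(BJ)/def2-SVP in the gas phase is 8.4 kcal/mol above the complex of the two partners, with C6-C1 at 2.38 Å (bond order 0.20), S8-C9 at 2.72 Å (0.21). Note that the point at 27% of that stretch is not the path's end: its energy stands 86.3 kcal/mol above the minimum at the product end of the path. The calculation gives a reaction energy of -77.9 kcal/mol in electronic energy between the minima at the two ends of the path at B3LYP-D3(BJ)/def2-SVP in the gas phase.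

How high, then, is the barrier? The climb comes out as a barrier of 8.4 kcal/mol in electronic energy above the complex of the two partners at B3LYP-D3(BJ)/def2-SVP in the gas phase, and beside it stands a barrier of 10.9 kcal/mol in electronic energy above the complex of the two partners at ωB97M-V/def2-TZVP//B3LYP-D3(BJ)/def2-SVP in the gas phase.

Do C6-C1 and S8-C9 change together, or one after the other? At the transition state, S8-C9 and C6-C1 are about equally far along.

At which point of the stretch is each of the two half changed? C6-C1 is half changed at 51% of the stretch of the path in which the bonds change, and S8-C9 is half changed at 56% of that stretch.

How far have the bond changes come at the transition state? Judged by how far the bond changes have come, the transition state is early.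

And how many stages does the path have? The path runs in one stage.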